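Let us start with what is on the board: `Cc1cc(OC(C)(C)C)c[n:7][c:4]1[N:9]=[N+:2]=[N-:3]>>Cc1cc(OC(C)(C)C)c[n:7]2[c:4]1[n:9][n:2][n:3]2`. C4 carries the azide chain N9, N2, N3. The ring nitrogen N7 sits directly beside C4, and the ring carbon on the other side of C4 bears a methyl group. The tert-butoxy group stands on the ring as well, with one ring carbon between it and N7. The new bond is N7-N3. As drawn, the product has a five-membered ring of four nitrogens and one carbon, fused to the six-membered ring.

As drawn, from left to right, this step is an azide-tetrazole ring closure.

From the structures one might expect the azide to need little more than a rotation to bring N3 over the lone pair of N7, but that is mistaken, since the nearly linear azide must also bend strongly at N2. We would then picture N7 as the nucleophile and N3 as the acceptor. The forecaster reasoned that N3 and N7 start close together and that closure would cost mainly the lost conjugation of the azide and some pyramidalization, though it mistook the distortion, which in such a closure is in-plane bending of the azide. It argued that this cost should set the barrier. The forecaster judged the closure to be exothermic because the charge separation of the azide would be quenched. It also thought that the tert-butoxy group would stabilize the closed form by raising the electron density at N7, but that reason is mistaken, since the group is meta to N7 and cannot donate to it by resonance.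

So we turn to the calculation and ask how high the saddle point stands. Unless the sentence names something else, read every energy as electronic energy at ωB97M-V/def2-TZVP on geometries from B3LYP-D3(BJ)/def2-SVP in the gas phase and every barrier as measured from the reactant at its lowest located minimum.

For the closure, the calculation has a barrier that comes to 19.5 kcal/mol above the reactant at its lowest located minimum, in electronic energy at ωB97M-V/def2-TZVP//B3LYP-D3(BJ)/def2-SVP in the gas phase. The blind forecast of 20.0 kcal/mol for the barrier in electronic energy above the reactant at its lowest located minimum at ωB97M-V/def2-TZVP//B3LYP-D3(BJ)/def2-SVP in the gas phase came out 0.5 kcal/mol too high, which counts as a hit.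

Now we walk through the kinds of energy, one term at a time. Zero-point energy is the vibrational energy that a molecule keeps even in its lowest vibrational state. With that term included, we write a barrier that comes to 18.9 kcal/mol above the reactant at its lowest located minimum, in electronic energy with zero-point energy at ωB97M-V/def2-TZVP//B3LYP-D3(BJ)/def2-SVP in the gas phase. Next on the board goes a barrier that comes to 18.3 kcal/mol above the reactant at its lowest located minimum, in enthalpy at ωB97M-V/def2-TZVP//B3LYP-D3(BJ)/def2-SVP in the gas phase. Free energy enters as a barrier that comes to 19.9 kcal/mol above the reactant at its lowest located minimum, in free energy (harmonic, 1 atm) at ωB97M-V/def2-TZVP//B3LYP-D3(BJ)/def2-SVP in the gas phase. A separate treatment of the soft vibrations brings us to a barrier that comes to 19.6 kcal/mol above the reactant at its lowest located minimum, in free energy (low modes after Grimme, 1 atm) at ωB97M-V/def2-TZVP//B3LYP-D3(BJ)/def2-SVP in the gas phase. Changing the standard state, we note a barrier that comes to 19.9 kcal/mol above the reactant at its lowest located minimum, in free energy (harmonic, 1 M) at ωB97M-V/def2-TZVP//B3LYP-D3(BJ)/def2-SVP in the gas phase. The same change on the other treatment leaves a barrier that comes to 19.6 kcal/mol above the reactant at its lowest located minimum, in free energy (low modes after Grimme, 1 M) at ωB97M-V/def2-TZVP//B3LYP-D3(BJ)/def2-SVP in the gas phase.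

Where does the step lead? The path ends at a -6.7 kcal/mol reaction energy between the minima at the two ends of the path, in electronic energy at ωB97M-V/def2-TZVP//B3LYP-D3(BJ)/def2-SVP in the gas phase. The geometry level gives a -0.3 kcal/mol reaction energy between the minima at the two ends of the path, in electronic energy at B3LYP-D3(BJ)/def2-SVP in the gas phase. We also write down a -7.5 kcal/mol reaction energy between the reactant and the product, each at its lowest located minimum, in electronic energy at ωB97M-V/def2-TZVP//B3LYP-D3(BJ)/def2-SVP in the gas phase. The blind forecast of -6.0 kcal/mol for the reaction energy in electronic energy between the reactant and the product, each at its lowest located minimum at ωB97M-V/def2-TZVP//B3LYP-D3(BJ)/def2-SVP in the gas phase came out 1.5 kcal/mol too high, which counts as a hit.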